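`C[C@@H:1]1[CH:8]=[C:3](CC#N)[CH2:6][C:4]1=[O:9]`

On the carbonyl carbon C4 of this five-membered ring ketone sit two ring neighbours of different kind: C1, which carries a methyl group and one hydrogen, and C6, a methylene with no substituent. The oxygen O9 is double-bonded to C4. C1 is joined on its other side to C8, and C6 is joined on its other side to C3. C8 and C3 share the only double bond of the ring. C3 carries a cyanomethyl group, and C8 carries one hydrogen. C1 is a stereocentre as drawn, and C6 is not.

The labelled step is `C[C@@H:1]1[CH:8]=[C:3](CC#N)[CH2:6][C:4]1=[O:9]>>C/[CH:1]=[CH:8]/[C:3](CC#N)=[CH2:6].[C-:4]#[O+:9]`, with the ketone `C[C@@H]1C=C(CC#N)CC1=O` on the left and the diene `C=C(/C=C/C)CC#N` and carbon monoxide `[C-]#[O+]` on the right.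

As drawn, from left to right, this step is a cheletropic loss of carbon monoxide from a cyclic ketone to a diene.

Reading the drawing from left to right, two bonds break, C1-C4 and C6-C4, and none forms. C4 leaves the ring with O9 as carbon monoxide. C1-C8 rises to a double bond, C3-C6 rises to a double bond, C4-O9 rises to a triple bond, and C8-C3 drops to a single bond. The carbons C1, C8, C3 and C6 stay joined as a chain of four, with the methyl group on one end of it and the cyanomethyl group on an inner carbon.

A blind forecast from these structures would start at the two bonds to C4. The forecaster reasoned that both bonds would have to loosen at once. The forecaster guessed a value for the barrier from what loss of carbon monoxide from an unactivated five-membered ring ketone should cost. The forecaster argued that the methyl group on C1 would weaken C1-C4 and that the bare methylene at C6 would hold its bond back. It expected C1-C4 to change before C6-C4. The forecaster reasoned that the cyanomethyl group on C3 would be too remote to divide the step. It pictured one concerted stage with no intermediate. It expected the transition state to sit near the middle of the path.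

The path can now be followed from the ring ketone toward the two fragments, and the terms of the account need fixing at the outset. Throughout, barriers are counted from the minimum at the reactant end of the path; unless something else is named they are given in electronic energy, in the gas phase, at B3LYP-D3(BJ)/def2-SVP. In the same way, the charges are IAO charges and the bond orders are of Wiberg's kind, in the IAO basis.

How far have the two bonds to the carbonyl carbon stretched on the climb, and what has the energy reached by then? The pair of bonds that tie C4 to the ring gives the measure: 25% into the stretch of the path in which the bonds change, the electronic energy at B3LYP-D3(BJ)/def2-SVP in the gas phase stands at 36.0 kcal/mol above the minimum at the reactant end of the path; C1-C4 is 1.85 Å long (bond order 0.74), C6-C4 is 1.77 Å long (0.79).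

The next place of interest is the top of the profile. Where on the path does it lie? The transition state lies at 52% of the stretch of the path in which the bonds change. How high does it stand? This saddle point defines a barrier in electronic energy above the minimum at the reactant end of the path at B3LYP-D3(BJ)/def2-SVP in the gas phase that comes to 52.1 kcal/mol. Right beside it stands a barrier in electronic energy above the minimum at the reactant end of the path at ωB97M-V/def2-TZVP//B3LYP-D3(BJ)/def2-SVP in the gas phase that comes to 54.9 kcal/mol.

With the height and the place of the saddle point named, the forecast can be taken up item by item. The blind forecast of 45.0 kcal/mol for the barrier in electronic energy above the minimum at the reactant end of the path at B3LYP-D3(BJ)/def2-SVP in the gas phase was 7.1 kcal/mol too low. On the place of the saddle point, the blind forecast that the transition state would be central holds: judged by how far the bond changes have come, the transition state is central. The forecast that the path would run in one stage holds: the path runs in one stage.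

There remains the relation between the two breaking bonds. Do they change together or one after the other? C1-C4 reaches half of its change at 47% of the stretch of the path in which the bonds change, and C6-C4 reaches half of its change at 48% of that stretch. C1-C4 and C6-C4 are about equally far along at the transition state. As for the sequence, the blind forecast that C1-C4 would change before C6-C4 along the path stays open: the calculation does not settle it.

Beyond the saddle point, the same two bonds are again the ones to look at: 74% into the stretch of the path in which the bonds change, the electronic energy at B3LYP-D3(BJ)/def2-SVP in the gas phase stands at 46.0 kcal/mol above the minimum at the reactant end of the path; C1-C4 is 2.38 Å long (bond order 0.15), C6-C4 is 2.39 Å long (0.16).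

At 74% of that stretch the path is not yet at its end: the energy there lies 17.7 kcal/mol above the minimum at the product end of the path. The step carries a 28.3 kcal/mol reaction energy in electronic energy between the minima at the two ends of the path at B3LYP-D3(BJ)/def2-SVP in the gas phase.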